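Start with the drawing: `C[C@@H:1]1[CH:7]=[C:6](c2cccc([N+](=O)[O-])c2)[CH2:4][S:3]1(=O)=O>>C/[CH:1]=[CH:7]/[C:6](c1cccc([N+](=O)[O-])c1)=[CH2:4].O=[S:3]=O`. C1 carries a methyl group and is bonded to S3 and C7. C4, on the other side of S3, is a plain methylene. S3 has two oxo groups and closes a five-membered ring with C1, C7, C6 and C4. The nitrophenyl ring hangs on C6, with its nitro group in the meta position, and C6 is double-bonded to C7, which carries one hydrogen.

Reading across the arrow, C1-S3 and C4-S3 both break, and S3 leaves with its two oxygens. C1-C7 rises to a double bond, C6-C4 rises to a double bond, and C7-C6 drops to a single bond. The step drawn here, read from left to right, is a cheletropic loss of sulfur dioxide from a 3-sulfolene to a diene.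

The saddle point and the minima on both sides were optimised at B3LYP-D3(BJ)/def2-SVP, and each other level below is a single point on those structures. How high is the barrier at each level? How far does each one land from the number at the geometry's own level?

The level is B3LYP-D3(BJ)/def2-SVP in the gas phase and the energies are given in electronic energy, unless something else is named; a barrier is counted from the reactant at its lowest located minimum. The geometry's own level gives a 19.0 kcal/mol barrier in electronic energy above the reactant at its lowest located minimum at B3LYP-D3(BJ)/def2-SVP in the gas phase. With the functional kept and the basis set changed, the saddle point comes at a 23.0 kcal/mol barrier in electronic energy above the reactant at its lowest located minimum at B3LYP-D3(BJ)/def2-TZVP//B3LYP-D3(BJ)/def2-SVP in the gas phase. The next functional on that basis set has a 30.1 kcal/mol barrier in electronic energy above the reactant at its lowest located minimum at PBE0-D3(BJ)/def2-TZVP//B3LYP-D3(BJ)/def2-SVP in the gas phase. A third functional on it gives a 32.0 kcal/mol barrier in electronic energy above the reactant at its lowest located minimum at ωB97M-V/def2-TZVP//B3LYP-D3(BJ)/def2-SVP in the gas phase. Back on the first basis set, the calculation has a 27.3 kcal/mol barrier in electronic energy above the reactant at its lowest located minimum at ωB97X-D/def2-SVP//B3LYP-D3(BJ)/def2-SVP in the gas phase. The last level brings its own basis set and gives a 26.5 kcal/mol barrier in electronic energy above the reactant at its lowest located minimum at M06-2X/6-311+G(d,p)//B3LYP-D3(BJ)/def2-SVP in the gas phase.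

Now the other side of the step, the diene and sulfur dioxide as two separate molecules. The geometry's own level has a reaction energy of 9.3 kcal/mol in electronic energy between the separate, relaxed molecules of the two sides at B3LYP-D3(BJ)/def2-SVP in the gas phase. With the basis set changed, the step comes to a reaction energy of 12.9 kcal/mol in electronic energy between the separate, relaxed molecules of the two sides at B3LYP-D3(BJ)/def2-TZVP//B3LYP-D3(BJ)/def2-SVP in the gas phase. The next functional has a reaction energy of 24.8 kcal/mol in electronic energy between the separate, relaxed molecules of the two sides at PBE0-D3(BJ)/def2-TZVP//B3LYP-D3(BJ)/def2-SVP in the gas phase. The third gives a reaction energy of 17.2 kcal/mol in electronic energy between the separate, relaxed molecules of the two sides at ωB97M-V/def2-TZVP//B3LYP-D3(BJ)/def2-SVP in the gas phase. Back on the first basis set there is a reaction energy of 12.8 kcal/mol in electronic energy between the separate, relaxed molecules of the two sides at ωB97X-D/def2-SVP//B3LYP-D3(BJ)/def2-SVP in the gas phase. The last level has a reaction energy of 13.6 kcal/mol in electronic energy between the separate, relaxed molecules of the two sides at M06-2X/6-311+G(d,p)//B3LYP-D3(BJ)/def2-SVP in the gas phase.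

What remains is the distance of each barrier from the geometry's own number. For the change of basis set, set against B3LYP-D3(BJ)/def2-SVP, B3LYP-D3(BJ)/def2-TZVP//B3LYP-D3(BJ)/def2-SVP raises the barrier, counted from the reactant at its lowest located minimum, by 4.0 kcal/mol, both in electronic energy in the gas phase. For the next functional, set against B3LYP-D3(BJ)/def2-SVP, PBE0-D3(BJ)/def2-TZVP//B3LYP-D3(BJ)/def2-SVP raises the barrier, counted from the reactant at its lowest located minimum, by 11.0 kcal/mol, both in electronic energy in the gas phase. For the third, set against B3LYP-D3(BJ)/def2-SVP, ωB97M-V/def2-TZVP//B3LYP-D3(BJ)/def2-SVP raises the barrier, counted from the reactant at its lowest located minimum, by 12.9 kcal/mol, both in electronic energy in the gas phase. Back on the first basis set, set against B3LYP-D3(BJ)/def2-SVP, ωB97X-D/def2-SVP//B3LYP-D3(BJ)/def2-SVP raises the barrier, counted from the reactant at its lowest located minimum, by 8.3 kcal/mol, both in electronic energy in the gas phase. And for the last level, set against B3LYP-D3(BJ)/def2-SVP, M06-2X/6-311+G(d,p)//B3LYP-D3(BJ)/def2-SVP raises the barrier, counted from the reactant at its lowest located minimum, by 7.5 kcal/mol, both in electronic energy in the gas phase.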